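Which bonds change in `[OH+]=C([C:7](Cl)=[CH2:1])/[CH:2]=[CH:8]/C(F)(F)F>>OC1=[CH:2][C@H:8](C(F)(F)F)[CH2:1][C+:7]1Cl`, and how high is the barrier?

The step drawn here, read from left to right, is a Nazarov cyclisation.

Take the bonds by their labels. C1-C8 has to form, and it is the one new bond of the step. C1-C7 drops to a single bond, and C2-C8 drops to a single bond. No bond breaks outright, and every atom of the reactant is still there in the product.

Now the reactant. It is an open-chain cation. At its centre stands an unlabelled carbon that carries a protonated carbonyl oxygen, and the positive charge is drawn on that oxygen. Two alkene arms leave this central carbon. In one arm, C7 is attached to the central carbon and bears a chlorine atom, while C1 is a methylene end with two hydrogens. In the other arm, C2 is attached to the central carbon and bears one hydrogen, while C8 bears one hydrogen and the trifluoromethyl group. The double bond of that arm is drawn trans. C1 and C8 are the two ends of the chain.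

The product holds a five-membered ring, closed by C1-C8 and made up of the central carbon, C2, C8, C1 and C7. C8 is a stereocentre, drawn with one configuration. C7 keeps its chlorine and now carries the positive charge as drawn. The oxygen is a neutral hydroxyl group, and the central carbon that bears it has its double bond inside the ring.

Gas phase, electronic energies, barriers from the reactant at its lowest located minimum; the geometries come from B3LYP-D3(BJ)/def2-SVP. 20.9 kcal/mol at B3LYP-D3(BJ)/def2-SVP, 20.5 kcal/mol at ωB97M-V/def2-TZVP: this step's barrier moves by -0.4 kcal/mol between the two. Its class, 130 steps computed alike, has a median of -1.2 kcal/mol for that change, with eight of ten from -3.5 kcal/mol to +0.6 kcal/mol: this step lies inside that span. What to allow for on a next step of this class computed alike: 2.3 kcal/mol around the barrier at B3LYP-D3(BJ)/def2-SVP with the class's median added, as in eight of ten or more of these steps. For this step too the sum came within the allowance: 19.7 kcal/mol, 0.8 kcal/mol from its barrier at ωB97M-V/def2-TZVP; with nothing added the two barriers lie 0.4 kcal/mol apart; this step is one of the 130 steps counted.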